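The question is how high the barrier of the step `Clc1ccc([C:3]#[N+:7][S-:5])cc1.C[CH:4]=[CH2:9]>>C[C@@H:4]1[C:3](c2ccc(Cl)cc2)=[N:7][S:5][CH2:9]1` stands, and what its transition state looks like.

At first sight the forecaster reasoned that the chain of carbon, nitrogen and sulfur was weakly bound and easily polarized, and that this should make the dipole intrinsically reactive. It thought that the chlorine-bearing aryl ring on C3 would be conjugated with the dipole and mildly electron-withdrawing. It expected this ring to add a little stabilization to the transition state. The forecaster judged propene to be a plain, weakly nucleophilic alkene whose methyl group would put the larger orbital coefficient on C9. It reasoned that C3 joining the substituted carbon C4 would leave the large-coefficient ends unmatched, and that this should make the path somewhat less favorable than the alternative. It expected a barrier drawn mainly from the entropy cost of bringing two molecules together. The forecaster reasoned that a bond between two small atoms would be the shorter of the forming pair at the transition state. It argued that the size and diffuse orbitals of sulfur should keep S5-C9 long. It concluded that a strongly exergonic step should have an early transition state, with both forming bonds still distant from their final lengths.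

The step drawn here, read from left to right, is a 1,3-dipolar cycloaddition of a nitrile sulfide to an alkene.

Partner A is `[S-:5][N+:7]#[C:3]c1ccc(Cl)cc1`, which bears C3, S5 and N7, and partner B is `[CH2:9]=[CH:4]C`, which bears C4 and C9.

As drawn, C3 is triple-bonded to N7, which carries the formal positive charge, and S5 carries the negative one. The aryl ring stands on C3. In the other molecule a double bond joins C4 and C9, and the methyl group stands on C4. Two bonds form, C3-C4 and S5-C9, while C3-N7 drops to a double bond and C4-C9 drops to a single bond. C3 and S5 are the two ends of the chain with N7 in the middle, so the new ring takes in all three atoms of the chain and both alkene carbons. The product is a five-membered ring with the methyl group and the aryl ring on neighbouring carbons.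

What kind of path joins these two ends? Along the path the bonds change in one stage. The saddle point on it has a single imaginary frequency of 346i cm-1. Of the stretching of the two forming bonds in the imaginary mode, C3-C4 makes up 73%.

For scale, the finished ring has C3-C4 at 1.53 Å at the product end of the path and S5-C9 at 1.85 Å. The saddle point itself has C3-C4 at 2.28 Å at the transition state; the forecast of 2.25 Å for C3-C4 was 0.03 Å too short, which counts as a hit. On the sulfur side the optimised structure has S5-C9 at 2.71 Å, and the forecast of 2.55 Å for S5-C9 was 0.16 Å too short.

The bond orders are of Wiberg's kind, in the IAO basis and the charges are IAO charges, at B3LYP-D3(BJ)/def2-SVP. At the sulfur end the path opens with S5 with a charge of -0.09 e at the reactant end of the path and comes to S5 with a charge of 0.05 e at the transition state. The dipole carbon starts as C3 with a charge of 0.12 e at the reactant end of the path and arrives at C3 with a charge of 0.09 e at the transition state. On the alkene, the substituted carbon begins as C4 with a charge of -0.12 e at the reactant end of the path and reaches C4 with a charge of -0.15 e at the transition state. Its neighbour begins as C9 with a charge of -0.30 e at the reactant end of the path and reaches C9 with a charge of -0.28 e at the transition state. Counted by molecule, the saddle point has a net charge of 0.00 e on partner A at the transition state and a net charge of 0.00 e on partner B at the transition state.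

The bonds in the making carry a C3-C4 bond order of 0.28 at the transition state and an S5-C9 bond order of 0.27. Among the bonds already present, the saddle point shows a C3-N7 bond order of 2.10 and a C4-C9 bond order of 1.65. Measured along the whole path, C3-C4 has made 29% of its change in bond order. In the same way, S5-C9 has made 27% of its change in bond order. The two forming bonds have made 28% of their change in bond order on average. As to the place of the saddle point on the path, the blind forecast that the transition state would be early holds: the transition state is early.

The frontier levels of the separate molecules open with the HOMO of partner A at -5.8 eV at B3LYP-D3(BJ)/def2-SVP and the LUMO of partner A at -2.1 eV at B3LYP-D3(BJ)/def2-SVP. Beside them stand the HOMO of partner B at -7.0 eV at B3LYP-D3(BJ)/def2-SVP and the LUMO of partner B at 0.4 eV at B3LYP-D3(BJ)/def2-SVP. The gap from the HOMO of partner A to the LUMO of partner B at B3LYP-D3(BJ)/def2-SVP, 6.3 eV, is larger than the gap from the HOMO of partner B to the LUMO of partner A at B3LYP-D3(BJ)/def2-SVP, 4.9 eV.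

Unless something else is named, an energy here is a free energy (low modes after Grimme, 1 M) at ωB97M-V/def2-TZVP on geometries from B3LYP-D3(BJ)/def2-SVP in the gas phase, and a barrier is counted from the separated molecules. The electronic distortion energy of partner B at B3LYP-D3(BJ)/def2-SVP in the gas phase, 5.6 kcal/mol, is smaller than that of partner A, 15.6 kcal/mol. Once distorted, the two partners meet with an electronic interaction energy of -15.0 kcal/mol between the two distorted partners at the transition state at B3LYP-D3(BJ)/def2-SVP in the gas phase. Over the whole step the calculation reaches a -36.9 kcal/mol reaction energy in free energy (low modes after Grimme, 1 M) between the separate, relaxed molecules of the two sides at ωB97M-V/def2-TZVP//B3LYP-D3(BJ)/def2-SVP in the gas phase.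

How high is the climb? The starting figure is a barrier of 6.1 kcal/mol in electronic energy above the separated molecules at B3LYP-D3(BJ)/def2-SVP in the gas phase. Going from the gas phase to the SMD (solvation model based on density) continuum model of toluene at B3LYP-D3(BJ)/def2-SVP, in electronic energy, raises the barrier, counted from the separated molecules, by 2.2 kcal/mol. Going from the gas phase to the SMD (solvation model based on density) continuum model of acetonitrile at B3LYP-D3(BJ)/def2-SVP, in electronic energy, raises the barrier, counted from the separated molecules, by 2.7 kcal/mol. Across the functionals, keeping the structures of the saddle point and of the minima on both sides as B3LYP-D3(BJ)/def2-SVP gave them, the barrier in free energy (low modes after Grimme, 1 M) above the separated molecules in the gas phase is 17.6 kcal/mol at B3LYP-D3(BJ)/def2-SVP, 21.9 kcal/mol at M06-2X/6-311+G(d,p), 18.7 kcal/mol at PBE0-D3(BJ)/def2-TZVP, 23.4 kcal/mol at ωB97X-D/def2-TZVP and 21.9 kcal/mol at ωB97M-V/def2-TZVP. The blind forecast of 23.0 kcal/mol for the barrier in free energy (low modes after Grimme, 1 M) above the separated molecules at ωB97M-V/def2-TZVP//B3LYP-D3(BJ)/def2-SVP in the gas phase was 1.1 kcal/mol too high, which counts as a hit.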